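I start with the drawing. Each reactant, `COc1cccc([C:8]2=[C:4](Cl)[CH2:7][O:9][C:6](=O)[CH2:3]2)c1` and `CO[C:8]1=[C:4](Cl)[CH2:7][O:9][C:6](=O)[CH2:3]1`, holds a six-membered ring with an ester group built into it and one double bond between C8 and C4. Chlorine sits on C4 in both. The group on C8 is the one change: 3-methoxyphenyl in one member, methoxy in the other.

Now the step itself, written for the aryl case: `COc1cccc([C:8]2=[C:4](Cl)[CH2:7][O:9][C:6](=O)[CH2:3]2)c1>>COc1cccc([C:8]([C:4](Cl)=[CH2:7])=[CH2:3])c1.O=[C:6]=[O:9]`. Two bonds break, C3-C6 and C7-O9. Carbon dioxide leaves, and the dienes `[CH2:7]=[C:4](Cl)[C:8](=[CH2:3])c1cccc(OC)c1` and `[CH2:7]=[C:4](Cl)[C:8](=[CH2:3])OC` stay behind. C3-C8 rises to a double bond, C4-C7 rises to a double bond, C6-O9 rises to a double bond, and C8-C4 drops to a single bond. I mark C8 as a reacting atom. The varied group therefore sits right on an atom whose bonds change.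

That leaves me with open questions. What does this change do to the barrier? What happens at each breaking bond? Where does each reaction end?

I take the barrier now. The level is ωB97M-V/def2-TZVP//B3LYP-D3(BJ)/def2-SVP in the gas phase and the energies are given in electronic energy, unless something else is named; a barrier is counted from the reactant at its lowest located minimum. For the change on C8, going from the methoxy member to the 3-methoxyphenyl member raises the barrier in electronic energy above the reactant at its lowest located minimum at ωB97M-V/def2-TZVP//B3LYP-D3(BJ)/def2-SVP in the gas phase by 9.6 kcal/mol, from 35.8 kcal/mol to 45.4 kcal/mol.

Next I look at the two transition states. C3 is bonded directly to C8. I take C3-C6 now. How long is it in each member? C3-C6 at the transition state of the methoxy member, 1.68 Å, is shorter than that bond at the transition state of the 3-methoxyphenyl member, 1.72 Å. Bond orders are Wiberg bond orders in the IAO basis, at B3LYP-D3(BJ)/def2-SVP. How far has this bond come? The share of its change in bond order that C3-C6 has made at the transition state of the 3-methoxyphenyl member, 32%, is larger than that at the transition state of the methoxy member, 25%.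

Then I move to the other breaking bond. C4 stands between C7 and C8. How long is C7-O9? C7-O9 at the transition state of the methoxy member, 2.19 Å, is shorter than that bond at the transition state of the 3-methoxyphenyl member, 2.23 Å. And how far has it come? The share of its change in bond order that C7-O9 has made at the transition state of the methoxy member, 70%, and that at the transition state of the 3-methoxyphenyl member, 72%, are about the same.

I still need to compare the two breaking bonds within each member. Which one has come further in the methoxy member? At the transition state of the methoxy member, C7-O9 is further along than C3-C6. And in the aryl member? C7-O9 is further along than C3-C6 at the transition state of the 3-methoxyphenyl member. Where do the saddle points stand along the path? The transition state is central in both members.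

Now I go to the end of the step, with the diene and carbon dioxide apart. The reaction energy in electronic energy between the separate, relaxed molecules of the two sides at ωB97M-V/def2-TZVP//B3LYP-D3(BJ)/def2-SVP in the gas phase for the methoxy member, -3.0 kcal/mol, is lower than that for the 3-methoxyphenyl member, 1.6 kcal/mol.

One look back at the two barriers remains, this time with the energies taken from the geometry calculation itself. The barrier in electronic energy above the reactant at its lowest located minimum at B3LYP-D3(BJ)/def2-SVP in the gas phase for the 3-methoxyphenyl member, 39.2 kcal/mol, is higher than that for the methoxy member, 32.5 kcal/mol.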